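`Fc1c(F)c(F)c([C@@H:4]([O:5][CH:7]=[CH2:2])[CH:6]=[CH2:3])c(F)c1F`

Two bonds concern us on this board, C2-C3 and O5-C4: `Fc1c(F)c(F)c([C@@H:4]([O:5][CH:7]=[CH2:2])[CH:6]=[CH2:3])c(F)c1F>>Fc1c(F)c(F)c(/[CH:4]=[CH:6]\[CH2:3][CH2:2][CH:7]=[O:5])c(F)c1F`.

The step drawn here, read from left to right, is a Claisen-type [3,3]-sigmatropic rearrangement of an allyl vinyl or allyl aryl ether, sulfide or amine.

Let us walk through the left-hand side. O5 joins C4 to C7, and C7 carries a double bond to C2. C4 also holds the pentafluorophenyl ring and C6, and C6 carries a double bond to C3. Going across the arrow, C2-C3 forms and O5-C4 breaks. C7-O5 rises to a double bond, and C4-C6 rises to a double bond. C2-C7 drops to a single bond, and C6-C3 drops to a single bond.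

We take the saddle point and the minima on both sides as optimised at B3LYP-D3(BJ)/def2-SVP in the gas phase. At that saddle point the reacting atoms form a ring of six atoms, in a boat. Every other level here is a single point on those geometries. So we have two questions on the board. How high is the barrier at the geometry's own level? And what does each of the other levels give for this same saddle point?

The setting, unless another is named: electronic energy, B3LYP-D3(BJ)/def2-SVP, the gas phase, with a barrier measured from the reactant at its lowest located minimum. On that footing the calculation arrives at a barrier of 31.8 kcal/mol at B3LYP-D3(BJ)/def2-SVP in the gas phase, in electronic energy, above the reactant at its lowest located minimum. Keeping the basis set of the geometry, one single point yields a barrier of 33.2 kcal/mol at B3LYP/def2-SVP//B3LYP-D3(BJ)/def2-SVP in the gas phase, in electronic energy, above the reactant at its lowest located minimum. Another functional with another basis set brings a barrier of 40.4 kcal/mol at M06-2X/6-31G(d)//B3LYP-D3(BJ)/def2-SVP in the gas phase, in electronic energy, above the reactant at its lowest located minimum. The remaining single point, with its own functional and basis set, comes out at a barrier of 39.3 kcal/mol at ωB97M-V/def2-TZVP//B3LYP-D3(BJ)/def2-SVP in the gas phase, in electronic energy, above the reactant at its lowest located minimum.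

And where does the product lie relative to the reactant? The geometry's own level has a -20.7 kcal/mol reaction energy at B3LYP-D3(BJ)/def2-SVP in the gas phase, in electronic energy, between the reactant and the product, each at its lowest located minimum. Next on the board comes a -20.5 kcal/mol reaction energy at B3LYP/def2-SVP//B3LYP-D3(BJ)/def2-SVP in the gas phase, in electronic energy, between the reactant and the product, each at its lowest located minimum. Beneath it we write a -19.3 kcal/mol reaction energy at M06-2X/6-31G(d)//B3LYP-D3(BJ)/def2-SVP in the gas phase, in electronic energy, between the reactant and the product, each at its lowest located minimum. The final entry is a -20.1 kcal/mol reaction energy at ωB97M-V/def2-TZVP//B3LYP-D3(BJ)/def2-SVP in the gas phase, in electronic energy, between the reactant and the product, each at its lowest located minimum.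

Now we set each barrier beside the one at the geometry's own level, taking the levels in the same order. From B3LYP-D3(BJ)/def2-SVP to B3LYP/def2-SVP//B3LYP-D3(BJ)/def2-SVP the barrier, counted from the reactant at its lowest located minimum, rises by 1.4 kcal/mol; both barriers are in electronic energy in the gas phase. For the next single point, from B3LYP-D3(BJ)/def2-SVP to M06-2X/6-31G(d)//B3LYP-D3(BJ)/def2-SVP the barrier, counted from the reactant at its lowest located minimum, rises by 8.6 kcal/mol; both barriers are in electronic energy in the gas phase. And for the remaining one, from B3LYP-D3(BJ)/def2-SVP to ωB97M-V/def2-TZVP//B3LYP-D3(BJ)/def2-SVP the barrier, counted from the reactant at its lowest located minimum, rises by 7.5 kcal/mol; both barriers are in electronic energy in the gas phase.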